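`C[C:4]([CH3:9])=[CH:7][CH-:10][N+:3]#[C:5]C1CCCC1>>C[C:4](=[CH2:9])/[CH:7]=[CH:10]\[N:3]=[CH:5]\C1CCCC1`

`C[C:4]([CH3:9])=[CH:7][CH-:10][N+:3]#[C:5]C#N>>C[C:4](=[CH2:9])/[CH:7]=[CH:10]\[N:3]=[CH:5]\C#N`

As drawn, from left to right, either reaction is a [1,6] shift of hydrogen from a methyl group, cis to the dipole on the far carbon of the vinyl group, to the nitrile carbon of a C-vinyl nitrile ylide, giving a 2-azatriene.

The cyclopentyl member and the cyano member share one reacting frame, and its atoms carry identical labels in both. The reactant has a formal negative charge on C10 and a formal positive charge on N3, which is triply bonded to the nitrile carbon C5. C10 is joined to C7, C7 stands in a double bond to C4, and C4 bears two methyl groups, one of which is C9 with its hydrogen H9. In each reaction H9-C9 breaks and H9-C5 forms, which places H9 on C5. C9-C4 rises to a double bond, C4-C7 drops to a single bond and C7-C10 rises to a double bond. The product has no formal charges, and nitrogen and the carbon bearing H9 are drawn with a double bond between them. The one group that is changed sits on C5, an atom that gains a bond: the cyclopentyl member has a ring of five carbons there, attached through one ring carbon, and the cyano member has a cyano group. Neither group holds a reacting atom. Each product is a neutral open chain that keeps its member's group on C5 and has a methyl group and a methylene end on C4.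

No lower barrier is named where the two lie within 1.0 kcal/mol; the numbers compared are electronic energies in the gas phase; for either member a barrier is the height above the reactant at its lowest located minimum; the energies at both levels rest on the geometries optimised at B3LYP-D3(BJ)/def2-SVP.

At M06-2X/def2-TZVP, the cyclopentyl member has a barrier of 16.0 kcal/mol and the cyano member one of 17.0 kcal/mol; with 1.0 kcal/mol between the two, the barriers are too close to call.

At ωB97M-V/def2-TZVP one finds a barrier of 14.9 kcal/mol for the cyclopentyl member and of 16.2 kcal/mol for the cyano member, a gap of 1.3 kcal/mol with the cyclopentyl member as the lower.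

The change from M06-2X/def2-TZVP to ωB97M-V/def2-TZVP moves the cyclopentyl member's barrier by -1.1 kcal/mol and the cyano member's by -0.8 kcal/mol; the cyano member's barrier less the cyclopentyl member's makes a gap of +1.0 kcal/mol before the change and of +1.3 kcal/mol after, a move of 0.3 kcal/mol.

Across 162 counted pairs of 148 reactions in this class, barriers move by 0.9 kcal/mol in the median, gaps by 0.1 kcal/mol, each taken without its sign; in eight of ten pairs the gap moves by 0.3 kcal/mol at most; the order that is called at M06-2X/def2-TZVP, in 58 pairs, stands at ωB97M-V/def2-TZVP in 56, is turned round in none and is too close to call in 2; the class's count takes in this pair too.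

As for a further pair of this class, the gap at M06-2X/def2-TZVP carries over to ωB97M-V/def2-TZVP as it is, within 0.3 kcal/mol in eight cases of ten; a single barrier is another matter: its median move, 0.9 kcal/mol, is at least twice the gap's, 0.1 kcal/mol; how true either level is lies outside these numbers.

Worked on this pair: a move of 0.3 kcal/mol, within the allowance of 0.3 kcal/mol; at M06-2X/def2-TZVP the two are too close to call; at ωB97M-V/def2-TZVP the cyclopentyl member has the lower barrier.

How often such an estimate holds was counted on some computed cases of the class; for further cases it may hold less often.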